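The forecaster saw the drawn structures, the bonds that change and the setting of the calculation; it saw no computed number. The reaction as drawn is `[NH2+:3](CCC)[C@@]([O-:1])(OCC(F)(F)F)[C@@H]1N2[C@H](S(=O)(C1(C)C)=O)[C@@H](C2=O)[C@@H](O)CN.[nH:9]1cccc[c:7]1=[O:5]>>C(CC)[NH:3][C@@](OCC(F)(F)F)([C@H]1C(S(=O)([C@H]2N1C([C@H]2[C@H](CN)O)=O)=O)(C)C)[OH:1].[c:7]1([OH:5])cccc[n:9]1`. As drawn, the step is a proton relay via 2-pyridone which converts a zwitterionic tetrahedral adduct into the neutral form. Read as a chemist reads a scheme, the left side holds two molecules. The substrate carries a positive charge on N3, which bears H3, and a negative charge on O1, and both atoms sit on the same carbon. That carbon also holds the trifluoroethoxy group and the ring with the sulfone group. The pyridone has H9 on its ring nitrogen N9 and O5 on C7, the ring carbon next to N9. On the right, the neutral adduct carries the former H9 on O1, and the former pyridone carries the former H3 on O5. Two bonds form, O1-H9 and H3-O5, and two break, N3-H3 and N9-H9.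

The forecaster reasoned that the charged adduct would be poorly stabilised in the gas phase. It thought O1 would be a strong base and the ammonium a strong acid. The forecaster argued that losing both charges should release energy and should outweigh the cost of the tautomer change in the pyridone. The forecaster assumed that zero-point loss in the two stretching modes would bring the barrier down, and that the thermal correction would change it little. The forecaster expected both protons to move in one concerted step, with H9 leaving N9 first. It reasoned that O1 would be the most powerful base present, so H9 should be pulled over early. It expected N9-H9 to be clearly stretched at the transition state. It expected N3-H3 to be only moderately stretched, as O5 would gain charge.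

Now to the calculation. The origin of the structures and energies is OrbMol v2 (a neural network potential). Values are gas-phase free energy (low modes after Grimme, at 298 K and 1 atm), measured from the minimum on the reactant side; at the reactant end the molecules form one complex. The calculation sets the balance of the step at a -1.0 kcal/mol reaction energy, from the first minimum to the last, with the products still together as one complex. For the height, the computed step has a 2.3 kcal/mol barrier. The blind forecast of 2.0 kcal/mol for the barrier lay 0.3 kcal/mol too low. The start is one located arrangement of the partners, in one conformer, which need not be the lowest.

Then the geometry, one bond at a time. Take the two new bonds. The saddle point has an O1-H9 distance of 1.14 Å at the saddle and H3-O5 at 1.41 Å at the transition state. The optimised products have O1-H9 at 1.00 Å at the path's end and H3-O5 at 1.00 Å at the end of the path. The Wiberg bond orders were taken from GFN2-xTB. For these two new bonds the saddle point shows an O1-H9 bond order of 0.51 in the transition state and an H3-O5 bond order of 0.25. In the pyridone ring the computed structure has an O5-C7 bond order of 1.36. The two bonds that break carry an N3-H3 bond order of 0.63 and an N9-H9 bond order of 0.35.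

That leaves the distances of those two breaking bonds. At N3 the computed structures have N3-H3 of length 1.05 Å at the path's reactant end and N3-H3 at 1.13 Å at the saddle. The guess of 1.18 Å for N3-H3 was 0.05 Å too long. On the pyridone side, N9 shows an N9-H9 length of 1.05 Å at the path's start and N9-H9 at 1.36 Å in the transition state. The forecast of 1.40 Å for N9-H9 turned out 0.04 Å too long. The potential was built to copy ωB97M-V in def2-TZVPD. To match DFT on steps of this kind, the energy of the saddle point was lowered by three tenths of a kcal/mol.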